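`O=[C:9](O)[N+:4]([C:6](=[CH2:8])[CH2-:1])=[CH2:5]`

Which groups sit at the reacting atoms as drawn? A carboxyl group, C9 with its carbonyl oxygen and its hydroxyl, sits on the positively charged N4, and the negatively charged methylene carbon C1 sits on C6, next to N4, in the step `O=[C:9](O)[N+:4]([C:6](=[CH2:8])[CH2-:1])=[CH2:5]>>O=[C:9](O)[CH2:1][C:6](=[CH2:8])[N:4]=[CH2:5]`. The class of this step gathers steps that start from one molecule, drawn from a public data set and recomputed alike, in each of which, as here, a carbon-carbon bond forms and a carbon-nitrogen bond breaks. The sorting looks at the changing bonds and at which of them share an atom, at nothing beyond in the molecule; the members hold up to 10 non-hydrogen atoms.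

What else does the reactant carry at these atoms? N4 has three neighbours: C9, C6 and the methylene carbon C5, to which it is double-bonded. C6 carries N4, C1 and the methylene carbon C8, the last through a double bond. C1 bears two hydrogens and has C6 as its one heavy neighbour.

Which bonds change as drawn? The new bond C1-C9 forms and the bond C9-N4 breaks. The carboxyl group passes from N4 to C1, across C6.

What is new in the product? In `[CH2:5]=[N:4][C:6](=[CH2:8])[CH2:1][C:9](=O)O`, C1 is a methylene carbon between C6 and the carboxyl carbon C9, and N4, now uncharged, bears C6 and C5 alone. The drawing holds no formal charge any more.

Counted from the minimum at the reactant end of the path: electronic energies, gas phase, geometries from B3LYP-D3(BJ)/def2-SVP throughout.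

12.3 kcal/mol at B3LYP-D3(BJ)/def2-SVP, 6.8 kcal/mol at ωB97M-V/def2-TZVP: this step's barrier moves by -5.5 kcal/mol between the two. That move has a median of +0.3 kcal/mol in its class (155 steps computed alike) and runs from -5.1 kcal/mol to +6.3 kcal/mol in eight of ten: this step lies under the lower end of that span. The class's median move is small, +0.3 kcal/mol, so it is the allowance that counts; the barrier at ωB97M-V/def2-TZVP of a next step computed alike is estimated by its barrier at B3LYP-D3(BJ)/def2-SVP with the class's median added, give or take 6.0 kcal/mol: of the steps counted, eight of ten or more bear that out. If nothing is added, this step's barrier at B3LYP-D3(BJ)/def2-SVP is 5.5 kcal/mol off the one at ωB97M-V/def2-TZVP; with the median added the sum reads 12.6 kcal/mol and misses by 5.8 kcal/mol: within the allowance; here the barrier at B3LYP-D3(BJ)/def2-SVP taken as it is lies nearer than the sum; that allowance is the span's longer side from the median: a step can lie beyond the end nearer the median and within the allowance. This step is itself among the 155 steps counted.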